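In `COC/[C:4]([CH3:1])=[CH:5]/[C:3](C)=[O:9]>>COC[C:4](=[CH2:1])/[CH:5]=[C:3](/C)[OH:9]` the bond to make is H1-O9 and the bond to break is H1-C1. The step drawn here, read from left to right, is a [1,5] sigmatropic shift of hydrogen from a methyl group, cis to the carbonyl group, to the oxygen of an enone or enal, giving a dienol. The reactant is a methyl ketone whose carbonyl carbon C3, double-bonded to O9, also carries a methyl group and is joined to C5. C5 bears one hydrogen and is double-bonded to C4. C4 carries a methoxymethyl group and the methyl carbon C1, which holds H1. In the dienol product C1-C4 rises to a double bond, C4-C5 drops to a single bond, C5-C3 rises to a double bond and C3-O9 drops to a single bond. C1 is now a methylene end, and O9 is a hydroxyl oxygen bearing the former H1. B3LYP-D3(BJ)/def2-SVP, gas phase, for energies, geometries and harmonic frequencies alike; in this class one molecule passes through the saddle point, and both barriers count from the reactant at its lowest located minimum. Vibrations keep half a quantum each even at absolute zero: the zero-point energy; its change on the way to the saddle point goes into the barrier. The electronic barrier of this step, 27.1 kcal/mol, becomes 24.5 kcal/mol with zero-point energy: the correction amounts to -2.6 kcal/mol. Four in five of 225 counted steps of the class show a correction from -2.8 kcal/mol to -2.5 kcal/mol, median -2.6 kcal/mol; this step's correction lies inside that range. The class's lesson for a further step: electronic barrier less 2.6 kcal/mol for the barrier with zero-point energy; a margin of 0.2 kcal/mol covered at least four in five counted steps. 27.1 kcal/mol less 2.6 kcal/mol leaves 24.5 kcal/mol; computed: 24.5 kcal/mol; the gap, 0.0 kcal/mol, lies inside the margin.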